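Look at the groups on the reacting atoms in this step, as drawn: `C[C:5](=O)[N:7](N)[CH2:9][OH:2]>>N[N:7]=[CH2:9].C[C:5](=O)[OH:2]`. By its class are meant the steps of two public data sets, computed anew, that share its pattern of bonds formed, broken and changed in order between the same elements. What do you have on the left? One molecule, `C[C:5](=O)[N:7](N)[CH2:9][OH:2]`. Its centre is N7, a nitrogen with three substituents: an acetyl group through C5, a hydroxymethyl group through C9, and an amino group, whose nitrogen carries no label and stays out of the bond changes. What sits on C5? A methyl group and a doubly bonded oxygen, with N7 as its third neighbour, so C5 is the carbonyl carbon of an amide. And on C9? Two hydrogens, N7 and the hydroxyl oxygen O2. You can read the four reacting atoms off as a chain, C5, N7, C9, O2, with C5 at one end and O2 at the other. In the drawing, O2 has no bond to C5.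

Which bonds have to change? C5-O2 forms, and the acetyl group ends up on the hydroxyl oxygen. N7-C5 breaks. C9-O2 breaks. C9-N7 rises to a double bond. That makes one bond formed, two broken and one raised in order. And the hydrogen on O2? It stays on O2, and no bond to hydrogen stands among the changes. At the saddle point the reacting atoms C5, O2, C9 and N7 form a ring of four atoms.

What comes out? Two molecules. One is `[CH2:9]=[N:7]N`, with the new double bond between C9 and N7. The other is acetic acid, `C[C:5](=O)[OH:2]`, where C5 now bears O2 as its hydroxyl group.

On geometries from B3LYP-D3(BJ)/def2-SVP throughout: electronic energies in the gas phase, with barriers from the minimum at the reactant end of the path. Between B3LYP/def2-SVP and B3LYP-D3(BJ)/def2-SVP this step's barrier moves by -0.3 kcal/mol: from 60.6 kcal/mol to 60.3 kcal/mol. Among the 143 steps of its class computed alike the median move is -0.3 kcal/mol; between -1.0 kcal/mol and +0.3 kcal/mol lie eight of ten: this step lies inside that span. Between B3LYP/def2-SVP and B3LYP-D3(BJ)/def2-SVP the class's median move is small, -0.3 kcal/mol: on a next step of this class computed alike it is the allowance that counts: 0.7 kcal/mol around the barrier at B3LYP/def2-SVP with the median added, as in eight of ten or more of these steps. On this step itself 60.6 kcal/mol with the median added gives 60.3 kcal/mol, 0.0 kcal/mol from the 60.3 kcal/mol at B3LYP-D3(BJ)/def2-SVP: within that allowance; without the median added the miss is 0.3 kcal/mol; this step is one of the 143 steps counted.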